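Of the bonds to be made and broken in `CN(C)[C:6]([N-:2][N+:8]#[C:1]C)=[O:3]>>CN(C)[c:6]1[n:2][n:8][c:1](C)[o:3]1`, C1-O3 is the one that forms, and none breaks outright: C6-O3, N2-C6 and C1-N8 remain in place and change in order. As drawn, from left to right, this step is a ring closure of an N-acyl nitrile imine to a 1,3,4-oxadiazole. The reactant is an open-chain molecule, neutral overall, that carries two formal charges. At one end of its chain, a methyl group sits on C1, and C1 is joined to N8 by the triple bond C1-N8. N8 bears the formal positive charge and is bonded to N2, which bears the formal negative charge. N2 is bonded to C6, the carbon of a carbonyl group. C6 holds the doubly bonded O3 and a dimethylamino group, whose nitrogen carries two methyl groups. Read along the backbone, the atoms run C1, N8, N2, C6, O3, so C1 and O3 stand at the two ends of a chain of five atoms. In the reactant, O3 has C6 as its one neighbour, and C1 has no bond to oxygen. Joining these two ends closes a ring within the one molecule, and the step needs no partner. The new bond C1-O3 forms, and C6-O3 drops to a single bond. With the ring written in localised bonds, N2-C6 rises to a double bond and C1-N8 drops to a double bond. The nitrogen-nitrogen bond is drawn single on both sides of the reaction. The product is a neutral five-membered ring of C1, N8, N2, C6 and O3, in which O3 now bridges C1 and C6, C1 bears the methyl group and C6 bears the dimethylamino group. In this class one molecule passes through the saddle point; level, geometries and harmonic frequencies: B3LYP-D3(BJ)/def2-SVP; an ideal gas, 298.15 K, 1 atm; barriers count from the reactant at its lowest located minimum. A Gibbs free energy of activation adds to the electronic barrier the changes in zero-point energy, thermal enthalpy and, times minus the temperature, entropy. In electronic energy 8.9 kcal/mol, in free energy 9.5 kcal/mol: this reaction's correction comes to +0.6 kcal/mol. The entropy term alone comes to +1.7 kcal/mol: a single molecule keeps its translation and nearly all its rotation on the way to the saddle point. 97 reactions counted for the class: a median correction of +0.8 kcal/mol, four in five between +0.4 kcal/mol and +1.4 kcal/mol; here it lies inside that range. What to try on a further reaction of the class: add 0.8 kcal/mol, allow a margin of 0.6 kcal/mol; at least four cases in five stayed inside that. Here: 8.9 kcal/mol plus 0.8 kcal/mol makes 9.7 kcal/mol, against 9.5 kcal/mol computed: 0.2 kcal/mol apart, inside the margin.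

How often such an estimate holds was counted on some computed cases of the class; for further cases it may hold less often.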